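The bonds to be made and broken go by the atom labels in this drawing: `C[C:1]#[N+:2][CH2-:6].C[C:7](C)=[N:8]C(F)(F)F>>C[C:1]1=[N:2][CH2:6][N:8](C(F)(F)F)[C:7]1(C)C`. The step drawn here, read from left to right, is a 1,3-dipolar cycloaddition of a nitrile ylide to an imine. Two bonds have to be made, C1-C7 and C6-N8, and none breaks outright; the C7-N8 double bond drops to a single bond. On the left stand two separate molecules. One is the nitrile ylide, `C[C:1]#[N+:2][CH2-:6]`, with a formal positive charge on N2 and a formal negative charge on C6, a methylene end. The other is the imine, `C[C:7](C)=[N:8]C(F)(F)F`, uncharged as drawn. The new C1-C7 bond ties the ylide carbon carrying a methyl group to the imine carbon carrying two methyl groups. The new C6-N8 bond ties the methylene end to the imine nitrogen carrying the trifluoromethyl group. On the right stands a single molecule, `C[C:1]1=[N:2][CH2:6][N:8](C(F)(F)F)[C:7]1(C)C`, with no formal charge anywhere. Its ring has five atoms. C1 and N2, triple-bonded in the ylide, are double-bonded in the product, and that is the ring's one double bond. Everything here is at B3LYP-D3(BJ)/def2-SVP in the gas phase, the geometries and harmonic frequencies too; for both reaction energies the reactant side's energy is taken off the product side's: a difference between the separate, relaxed molecules of the two sides; in this class two molecules become one; 298.15 K, every species an ideal gas at 1 atm. This step's reaction energy: -65.0 kcal/mol in electronic energy, -44.7 kcal/mol in free energy; the correction is +20.3 kcal/mol. The entropy term alone comes to +16.1 kcal/mol: the product is one molecule where two moved and turned freely, and that motion is now vibration; zero-point energy and thermal enthalpy make up the other +4.2 kcal/mol of the correction. For the 22,021 computed steps of whatever class in which two molecules become one, the largest with 28 non-hydrogen atoms, the middle one of the corrections is +18.1 kcal/mol; four in five stay between +16.1 kcal/mol and +19.7 kcal/mol; where no class is known, add 18.1 kcal/mol to the electronic reaction energy and keep a margin of 2.0 kcal/mol. The margin is too narrow for some kinds of joining, though, whose correction is only about 15 kcal/mol. Narrowed to this class (45 counted steps) the median correction is +19.3 kcal/mol and four in five fall between +18.7 kcal/mol and +20.1 kcal/mol; this step lies over that range. The finer rule puts the reaction energy in free energy of a further step of the class at its electronic reaction energy plus 19.3 kcal/mol, margin 0.8 kcal/mol, as far as that range reaches from the median; neither margin says how accurate a reaction energy is at this level: each measures the spread of the correction. Worked on this step, the rule by the count of molecules gives -46.9 kcal/mol; computed: -44.7 kcal/mol; 2.2 kcal/mol apart, outside the count's margin of 2.0 kcal/mol. With the class's median instead, -65.0 kcal/mol plus 19.3 kcal/mol makes -45.7 kcal/mol, 1.0 kcal/mol away from the computed -44.7 kcal/mol, outside the class's margin of 0.8 kcal/mol; on this step the class's rule is the closer of the two.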